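What has to be made and what has to be broken in `C=C[C:9](C(=O)OC)=[N+:1]=[N-:2].c1cc(C[C:3]#[CH:5])co1>>C=C[C@@:9]1(C(=O)OC)[N:1]=[N:2][CH:5]=[C:3]1Cc1ccoc1`? Two bonds form, C9-C3 and N2-C5. The drawing shows no bond breaking outright: C9-N1 drops to a single bond, and C3-C5 passes from a triple to a double bond. Before going further, the partners need to be read with care. C9 is the diazo carbon, and it carries a vinyl group and the ester group. C3 is the inner alkyne carbon, joined through a methylene to a furan ring, and C5 is the terminal alkyne carbon with its hydrogen. In the product, C9 still holds both of its groups, N1 is bonded to C9, and N2 is bonded to C5. As drawn, from left to right, this step is a 1,3-dipolar cycloaddition of a diazo compound to an alkyne.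

On which structures does every energy of this step rest? The saddle point, where the reacting atoms form a ring of five atoms and the carbonyl group on C9 is s-trans, was optimised at B3LYP-D3(BJ)/def2-SVP in the gas phase, and so were the minima on both sides. Each other level named below is a single point on those geometries. Here the level is B3LYP-D3(BJ)/def2-SVP in the gas phase, energies are told in electronic energy and a barrier is measured from the separated molecules, save where something else is named.

A barrier is always a barrier at some level, so what has to be known is how far the number differs from level to level. What does going to B3LYP/6-31G(d) do to this barrier? For this saddle point, from B3LYP-D3(BJ)/def2-SVP to B3LYP/6-31G(d)//B3LYP-D3(BJ)/def2-SVP the barrier, counted from the separated molecules, rises by 9.2 kcal/mol; both barriers are in electronic energy in the gas phase. And what does M06-2X/6-311+G(d,p) do to it? For the same saddle point, from B3LYP-D3(BJ)/def2-SVP to M06-2X/6-311+G(d,p)//B3LYP-D3(BJ)/def2-SVP the barrier, counted from the separated molecules, rises by 5.7 kcal/mol; both barriers are in electronic energy in the gas phase.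

A shift alone leaves open how high each barrier stands. How high is it, then, at each of the three levels? On the geometries optimised at B3LYP-D3(BJ)/def2-SVP, the saddle point's and those of the minima on both sides, the barrier in electronic energy above the separated molecules in the gas phase comes to 14.6 kcal/mol at B3LYP-D3(BJ)/def2-SVP, 23.8 kcal/mol at B3LYP/6-31G(d) and 20.3 kcal/mol at M06-2X/6-311+G(d,p).

One quantity is still open: what separates the relaxed molecules of the two sides at each level? The reaction energy needs the minima alone, and the saddle point plays no part in it. The calculation arrives at a -42.3 kcal/mol reaction energy in electronic energy between the separate, relaxed molecules of the two sides at B3LYP-D3(BJ)/def2-SVP in the gas phase. The next level brings a -34.0 kcal/mol reaction energy in electronic energy between the separate, relaxed molecules of the two sides at B3LYP/6-31G(d)//B3LYP-D3(BJ)/def2-SVP in the gas phase. The remaining level brings a -42.0 kcal/mol reaction energy in electronic energy between the separate, relaxed molecules of the two sides at M06-2X/6-311+G(d,p)//B3LYP-D3(BJ)/def2-SVP in the gas phase.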